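Which bonds change in this ring, and what does its barrier come to in two kinds of calculation?

Look at the drawing, and at what sits on the reacting carbons: `c1cc(N2[CH2:6][CH:7]=[CH:1][CH2:4]2)ccn1>>c1cc(-n2[cH:6][cH:7][cH:1][cH:4]2)ccn1.[H][H]`. As drawn, from left to right, this step is a loss of dihydrogen from a five-membered ring (a 1,4-elimination across the ring). The reactant, `[CH:1]1=[CH:7][CH2:6]N(c2ccncc2)[CH2:4]1`, is a five-membered ring of four carbons and one nitrogen, and that nitrogen carries a pyridine ring, attached through the carbon opposite the pyridine nitrogen. Now walk round the five-membered ring. The ring nitrogen is bonded to C6 and to C4, and these two are methylene carbons: C6 bears H6 and a second hydrogen, and C4 bears H4 and a second hydrogen. C6 is bonded to C7, and C4 is bonded to C1. C7 and C1 share the ring's one double bond, and each of them bears one hydrogen. So the two reacting hydrogens sit on the two carbons next to the ring nitrogen, and each of those carbons also has an alkene carbon beside it. None of the changing bonds lies in the pyridine ring.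

Now the changes. The H6-C6 bond breaks, the C4-H4 bond breaks, and the H6-H4 bond forms, all in the same step. Inside the ring, C6-C7 rises to a double bond, C1-C4 rises to a double bond, and C7-C1 drops to a single bond. The product `[cH:1]1[cH:7][cH:6]n(-c2ccncc2)[cH:4]1` carries a pyrrole ring on the pyridine, with C6 and C4 now bearing one hydrogen each, and `[H][H]` departs as dihydrogen.

Counted from the reactant at its lowest located minimum: electronic energies, gas phase, geometries from B3LYP-D3(BJ)/def2-SVP throughout. From B3LYP-D3(BJ)/def2-SVP to ωB97M-V/def2-TZVP this step's barrier goes from 56.4 kcal/mol to 57.9 kcal/mol: by +1.5 kcal/mol. In its class, 149 steps computed alike, the same change comes to +2.8 kcal/mol in the median and to between +2.2 kcal/mol and +3.6 kcal/mol in eight of ten: this step lies under the lower end of that span. In eight of ten or more of these steps the class's median, added to the barrier at B3LYP-D3(BJ)/def2-SVP, gave the barrier at ωB97M-V/def2-TZVP to within 0.8 kcal/mol: on a next step of the class computed alike allow for that much. On this step itself 56.4 kcal/mol with the median added gives 59.2 kcal/mol, 1.3 kcal/mol from the 57.9 kcal/mol at ωB97M-V/def2-TZVP: outside that allowance.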